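`C[C:2]1=[CH:9][CH:8]=[C:7](F)[CH2:6][S:10](=O)(=O)[CH2:3]1`

C6-S10 and C3-S10 are the two bonds that have to break, and no pair of atoms unbonded on the left becomes bonded on the right, in the reaction as drawn: `C[C:2]1=[CH:9][CH:8]=[C:7](F)[CH2:6][S:10](=O)(=O)[CH2:3]1>>C[C:2](/[CH:9]=[CH:8]\[C:7](F)=[CH2:6])=[CH2:3].O=[S:10]=O`. As drawn, from left to right, this step is a cheletropic loss of sulfur dioxide from a 2,7-dihydrothiepine 1,1-dioxide to a hexa-1,3,5-triene whose middle double bond is cis along the chain. The reactant `C[C:2]1=[CH:9][CH:8]=[C:7](F)[CH2:6][S:10](=O)(=O)[CH2:3]1` is a seven-membered ring of six carbons and one sulfur atom. S10 bears two oxo oxygens and links the ring carbons C6 and C3, each of which carries two hydrogens. The neighbour of C3 is C2, which bears a methyl group and a double bond to C9; the neighbour of C6 is C7, which bears a fluorine atom and a double bond to C8. The products are two separate molecules: the open-chain triene `C[C:2](/[CH:9]=[CH:8]\[C:7](F)=[CH2:6])=[CH2:3]`, with C3 and C6 as its methylene ends, and sulfur dioxide `O=[S:10]=O`, in which S10 has no carbon partner. Along the chain, C2-C3, C8-C9 and C6-C7 each rise to a double bond. C7-C8 and C9-C2 each drop to a single bond. The comparison is of electronic energies in the gas phase; both levels are run on one set of geometries, from B3LYP-D3(BJ)/def2-SVP; a reaction energy is the difference between the separate, relaxed molecules of the two sides. For this step the calculation gives a reaction energy of 6.4 kcal/mol at B3LYP/def2-SVP and of 16.0 kcal/mol at B3LYP-D3(BJ)/def2-SVP: the reaction energy shifts by +9.6 kcal/mol. Within the class, over 137 counted steps, the shift has its median at +8.9 kcal/mol; +8.4 kcal/mol to +9.9 kcal/mol holds eight of ten; this step, one of those counted, lies inside that span. On a further step of the class, add 8.9 kcal/mol to the value at B3LYP/def2-SVP, and the result estimates that step's reaction energy at B3LYP-D3(BJ)/def2-SVP; 1.0 kcal/mol is the margin, that span's farthest reach from its median; such a margin covers the move from one level to the other and says nothing of the error left at the second. Worked on this step, 6.4 kcal/mol plus 8.9 kcal/mol makes 15.3 kcal/mol; the value computed at B3LYP-D3(BJ)/def2-SVP is 16.0 kcal/mol; the difference, 0.7 kcal/mol, is inside the margin; the rule aside, 9.6 kcal/mol separates the value at B3LYP/def2-SVP from the value at B3LYP-D3(BJ)/def2-SVP. For steps of this kind the more reliable ωB97M-V/def2-TZVP puts the reaction energy about 7 kcal/mol higher than B3LYP-D3(BJ)/def2-SVP does, which would make it about +23 kcal/mol for this step.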